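As drawn, both reactions add the same aryl azide across a terminal alkyne: `Fc1ccc([N:6]=[N+:2]=[N-:7])cc1.COC(=O)CC[C:9]#[CH:1]>>COC(=O)CC[c:9]1[n:7][n:2][n:6](-c2ccc(F)cc2)[cH:1]1` for the (methoxycarbonyl)methyl member and `Fc1ccc([N:6]=[N+:2]=[N-:7])cc1.COC(=O)OC[C:9]#[CH:1]>>COC(=O)OC[c:9]1[n:7][n:2][n:6](-c2ccc(F)cc2)[cH:1]1` for the methoxycarbonyloxy member. On the azide, N6 bears the fluorophenyl ring, N2 stands in the middle, and N7 is the free end. On the alkyne, C1 bears a hydrogen and C9 bears the chain. Two bonds form, N6-C1 and N7-C9. Each product is a triazole, a ring of five atoms. A methylene stands on C9 in both members. Beyond it the two part ways: one chain continues with a second methylene and then the ester group, and the other continues with an oxygen that carries the carbonate. The change therefore sits on the atom next but one to C9, and neither varied group stands on an atom that gains a bond.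

The forecaster reasoned that the occupied orbital of the azide would meet the empty orbital of the alkyne, and that anything lowering that empty orbital would help. The forecaster reasoned that a propargylic oxygen would withdraw density from C9 and make the triple bond more electrophilic. The ester chain was thought to be insulated by two saturated carbons, and it was expected to behave like a plain alkyl chain. It reasoned that the effect would stay slight, with the substituent one carbon removed from the reacting centre. The forecaster concluded that the methoxycarbonyloxy member would have the lower barrier, and that the gap between the two would be slight.

What follows is electronic energy at ωB97M-V/def2-TZVP on geometries from B3LYP-D3(BJ)/def2-SVP in the gas phase, with each barrier counted from the separated molecules, wherever nothing else is named. On the ordering of the two barriers, the blind forecast that the methoxycarbonyloxy member would have the lower barrier holds: the barrier in electronic energy above the separated molecules at ωB97M-V/def2-TZVP//B3LYP-D3(BJ)/def2-SVP in the gas phase for the (methoxycarbonyl)methyl member, 19.7 kcal/mol, is higher than that for the methoxycarbonyloxy member, 18.0 kcal/mol. The blind forecast of 1.2 kcal/mol for the gap by which the methoxycarbonyloxy member would lie below the other, both barriers taken in electronic energy above the separated molecules at ωB97M-V/def2-TZVP//B3LYP-D3(BJ)/def2-SVP in the gas phase, came out 0.5 kcal/mol too small, which counts as a hit. As a plain difference between the members, the barrier in electronic energy above the separated molecules at ωB97M-V/def2-TZVP//B3LYP-D3(BJ)/def2-SVP in the gas phase of the methoxycarbonyloxy member lies 1.7 kcal/mol below that of the (methoxycarbonyl)methyl member.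

The transition state of each member comes next, and bond orders are Wiberg bond orders in the IAO basis, at B3LYP-D3(BJ)/def2-SVP. C9 bears the chain that carries the change, and its new bond is N7-C9, the partner of N6-C1. The two are best read as a pair. N6-C1 at the transition state of the (methoxycarbonyl)methyl member, 2.16 Å, and N7-C9, 2.17 Å, are about the same, and N6-C1 and N7-C9 are about equally far along at the transition state of the (methoxycarbonyl)methyl member. N6-C1 at the transition state of the methoxycarbonyloxy member, 2.18 Å, and N7-C9, 2.18 Å, are about the same, and N6-C1 and N7-C9 are about equally far along at the transition state of the methoxycarbonyloxy member. Across the pair, the two members are about the same in the N6-C1 distance, the N7-C9 distance, the share of its change in bond order that N6-C1 has made and the share of its change in bond order that N7-C9 has made, all at the transition state. As for the place of the saddle point on the path, the transition state is early in both members.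

The step ends at `COC(=O)CCc1cn(-c2ccc(F)cc2)nn1` and `COC(=O)OCc1cn(-c2ccc(F)cc2)nn1`. Between the two ends of each path, the reaction energy in electronic energy between the separate, relaxed molecules of the two sides at ωB97M-V/def2-TZVP//B3LYP-D3(BJ)/def2-SVP in the gas phase for the methoxycarbonyloxy member, -76.1 kcal/mol, is lower than that for the (methoxycarbonyl)methyl member, -72.6 kcal/mol. A second pair of barriers remains to be set beside the first. The barrier in electronic energy above the separated molecules at B3LYP-D3(BJ)/def2-SVP in the gas phase for the (methoxycarbonyl)methyl member, 13.3 kcal/mol, and that for the methoxycarbonyloxy member, 12.5 kcal/mol, are about the same.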